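`C[C:8](=O)[O:9]/[C:7](C)=[N:3]/c1cc(F)cc(F)c1>>C[C:8](=O)[N:3](c1cc(F)cc(F)c1)[C:7](C)=[O:9]`

`COC/[N:3]=[C:7](\C)[O:9][C:8](C)=O>>COC[N:3]([C:7](C)=[O:9])[C:8](C)=O`

The two reactions shown share their class: either one, taken from left to right as drawn, is a Mumm rearrangement.

The 3,5-difluorophenyl member and the methoxymethyl member share the atoms N3, C7, O9 and C8, and each side of each reaction holds one molecule. On the left-hand side, C7 carries a methyl group, is double-bonded to N3 and single-bonded to O9, and O9 carries C8, the carbonyl carbon of an acetyl group. On the right-hand side, N3 carries two acetyl groups, one with C7 as its carbonyl carbon and one with C8. The right-hand side has the new bond N3-C8, and O9-C8 is lost. C7-O9 rises to a double bond, which makes O9 the carbonyl oxygen on C7, and C7-N3 drops to a single bond. N3 has two neighbours on the left-hand side, C7 and the varied group, and three on the right-hand side, C7, C8 and the varied group. That group, the one change from member to member, stands directly on N3 on both sides, on an atom whose bonds change. In the 3,5-difluorophenyl member, one carbon of a benzene ring is joined to N3, and the two fluorine atoms stand further off, on the ring carbons meta to that carbon. In the methoxymethyl member, a methylene carbon is joined to N3, and the methoxy oxygen stands next to that carbon, one atom further off.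

Lower means further towards the negative; at 1.0 kcal/mol or less apart, two reaction energies are too close to call; the four reaction energies are electronic energies, computed for the gas phase; the same structures, those optimised at B3LYP-D3(BJ)/def2-SVP, are used at both levels; for both members the reaction energy is taken between the reactant and the product, each at its lowest located minimum, right-hand side less left-hand side.

The 3,5-difluorophenyl member's reaction energy at M06-2X/def2-TZVP amounts to -9.6 kcal/mol, the methoxymethyl member's to -17.4 kcal/mol, so that the methoxymethyl member lies 7.8 kcal/mol lower.

The 3,5-difluorophenyl member has a reaction energy of -10.6 kcal/mol at ωB97M-V/def2-TZVP, the methoxymethyl member one of -17.6 kcal/mol: a difference of 7.0 kcal/mol, and the methoxymethyl member lies lower.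

Subtracting the 3,5-difluorophenyl member's reaction energy from the methoxymethyl member's gives the energy of a formal exchange: the methoxymethyl member's reaction forwards, the 3,5-difluorophenyl member's backwards.

From M06-2X/def2-TZVP to ωB97M-V/def2-TZVP, -1.0 kcal/mol is the shift of the 3,5-difluorophenyl member's reaction energy and -0.2 kcal/mol that of the methoxymethyl member's; the difference reads -7.8 kcal/mol at M06-2X/def2-TZVP and -7.0 kcal/mol at ωB97M-V/def2-TZVP and so changes by 0.8 kcal/mol.

In this class, where 141 pairs of 117 reactions are counted, the median shift of a reaction energy is 0.3 kcal/mol in size, the median change of a difference 0.2 kcal/mol; eight in ten differences change by 0.9 kcal/mol or less; 108 pairs can be ranked at M06-2X/def2-TZVP, and at ωB97M-V/def2-TZVP the ranking is unchanged in 105, reversed in none and lost, as too close, in 3; this pair was itself counted for the class.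

For one more pair from the class, take the difference as it stands at M06-2X/def2-TZVP and use that value at ωB97M-V/def2-TZVP: eight pairs out of ten stay within 0.9 kcal/mol; in 105 of the 108 ranked pairs the lower member stays the same; single reaction energies are shifted more, but less than twice as much: 0.3 kcal/mol against 0.2 kcal/mol in the median; the accuracy of either level is not what these counts test.

This pair's own difference changes by 0.8 kcal/mol between the two settings, within the rule's 0.9 kcal/mol; the methoxymethyl member stays the lower member, at M06-2X/def2-TZVP and at ωB97M-V/def2-TZVP.

How often such an estimate holds was counted on some computed cases of the class; for further cases it may hold less often.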